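`C/[N+:9]([CH2-:8])=[CH:2]/C#N.CC(=O)O[CH:5]=[CH2:4]`

Let us start with the bonds. C2-C5 forms and C8-C4 forms, and these two new bonds tie the two molecules into one ring. On the left of the board we have the ylide `C/[N+:9]([CH2-:8])=[CH:2]/C#N`: C2 carries the cyano group, C8 is the methylene end with the formal negative charge, and N9 between them holds the methyl group and the formal positive charge. On the right we have vinyl acetate, `CC(=O)O[CH:5]=[CH2:4]`, where C5 bears the acetoxy group and C4 is the unsubstituted end of the alkene. In the same step C5-C4 and N9-C2 each drop to a single bond. What comes out is `CC(=O)O[C@@H:5]1[C@@H:2](C#N)[N:9](C)[CH2:8][CH2:4]1`, a five-membered ring made of one nitrogen and four carbons, with the cyano group and the acetoxy group on neighbouring ring carbons. The saddle point that was located has the endo shape.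

Now we want an energy, and we have to say what kind. Here is our convention: what follows is electronic energy at B3LYP-D3(BJ)/def2-SVP in the gas phase wherever nothing else is named, with each barrier counted from the separated molecules. The saddle point and the minima on both sides were optimised at that level, and each of the other two levels is a single point on those geometries.

What do we want to know? How high is the barrier at the geometry's own level? What does each of the other levels do to that number, and by how much?

We take the shifts before the barriers, and we begin with the level that keeps the basis set. The calculation tells us that, in electronic energy in the gas phase, the change from B3LYP-D3(BJ)/def2-SVP to B3LYP/def2-SVP//B3LYP-D3(BJ)/def2-SVP raises the barrier, counted from the separated molecules, by 9.3 kcal/mol. Next we go to the level with the other functional and the other basis set, where, in electronic energy in the gas phase, the change from B3LYP-D3(BJ)/def2-SVP to PBE0-D3(BJ)/def2-TZVP//B3LYP-D3(BJ)/def2-SVP raises the barrier, counted from the separated molecules, by 2.8 kcal/mol.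

With the shifts on the board we write the barriers themselves beneath them, in the same order. For the geometry's own level we note a barrier in electronic energy above the separated molecules at B3LYP-D3(BJ)/def2-SVP in the gas phase that comes to 0.4 kcal/mol. Beside the first shift we write a barrier in electronic energy above the separated molecules at B3LYP/def2-SVP//B3LYP-D3(BJ)/def2-SVP in the gas phase that comes to 9.7 kcal/mol. Beside the second shift stands a barrier in electronic energy above the separated molecules at PBE0-D3(BJ)/def2-TZVP//B3LYP-D3(BJ)/def2-SVP in the gas phase that comes to 3.2 kcal/mol.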